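The ring of atoms in which the bonds change at the saddle point has six members, and the reaction as drawn names all but the hydrogens: `C[CH:1]=[O:4].C[CH2:6][CH:9](C)N>>C/[CH:6]=[C:9](/C)N.C[CH2:1][OH:4]`. Going round from the carbonyl carbon, the ring runs C1, O4, H9, C9, C6, H6.

Which bonds must change? Read off the structures, H6 passes from C6 to C1, and H9 passes from C9 to O4. So C1-H6 and O4-H9 form, while H6-C6 and H9-C9 break. C9-C6 rises to a double bond and C1-O4 drops to a single bond.

Where do the structures of this step come from? The saddle point and the minima on both sides were optimised at B3LYP-D3(BJ)/def2-SVP in the gas phase. Every other level here is a single point on those geometries. Two questions stay open: what does each other level do to the barrier, and what does it do to the reaction energy? Barriers are counted from the separated molecules; unless something else is named they are given in electronic energy, in the gas phase, at B3LYP-D3(BJ)/def2-SVP.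

What does the dispersion term do to the barrier? At B3LYP-D3(BJ)/def2-SVP, in electronic energy, the D3(BJ) dispersion term lowers the barrier, counted from the separated molecules, by 4.8 kcal/mol.

What shift does the last of the levels bring, applied to the same geometries? Set against B3LYP-D3(BJ)/def2-SVP, M06-2X/def2-TZVP//B3LYP-D3(BJ)/def2-SVP raises the barrier, counted from the separated molecules, by 8.4 kcal/mol, both in electronic energy in the gas phase.

With the shifts settled, how high is the barrier itself at each of the three levels, starting from the geometry's own? In the calculation, the barrier in electronic energy above the separated molecules in the gas phase, always with the saddle point and the minima on both sides as optimised at B3LYP-D3(BJ)/def2-SVP, comes to 42.6 kcal/mol at B3LYP-D3(BJ)/def2-SVP, 47.4 kcal/mol at B3LYP/def2-SVP and 51.0 kcal/mol at M06-2X/def2-TZVP.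

That leaves the two sides of the equation, `CC=O` with `CCC(C)N` against `C/C=C(/C)N` with `CCO`. How do they stand to each other, level by level? The calculation gives a reaction energy of 7.0 kcal/mol in electronic energy between the separate, relaxed molecules of the two sides at B3LYP-D3(BJ)/def2-SVP in the gas phase. Next in the same order comes a reaction energy of 6.5 kcal/mol in electronic energy between the separate, relaxed molecules of the two sides at B3LYP/def2-SVP//B3LYP-D3(BJ)/def2-SVP in the gas phase. The third entry is a reaction energy of 5.0 kcal/mol in electronic energy between the separate, relaxed molecules of the two sides at M06-2X/def2-TZVP//B3LYP-D3(BJ)/def2-SVP in the gas phase.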